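`COC(=O)C[C:4]#[N+:8][S-:1].CO[C:2](C)=[CH2:3]`

Two bonds to make, C4-C2 and S1-C3, and none to break outright: `COC(=O)C[C:4]#[N+:8][S-:1].CO[C:2](C)=[CH2:3]>>COC(=O)C[C:4]1=[N:8][S:1][CH2:3][C@:2]1(C)OC`. As drawn, from left to right, this step is a 1,3-dipolar cycloaddition of a nitrile sulfide to an alkene.

The left-hand molecule is the nitrile sulfide. Its three reacting atoms run C4, N8, S1: C4 is triple-bonded to N8, and S1 is bonded to N8 and ends the chain. As drawn, N8 carries the formal plus charge and S1 the formal minus charge. Beyond the triple bond, C4 has one substituent, a methylene group carrying a methyl ester, and that side chain has no bond that changes here.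

The partner is the alkene. C2 and C3 are its two alkene carbons. C3 is the bare methylene end, with two hydrogens. C2 is the substituted end, holding a methoxy group and a methyl group.

The pairing to keep straight when redrawing this: C2, the substituted end, bonds to the nitrile carbon C4, and C3, the methylene end, bonds to S1. In the same step, C4-N8 drops to a double bond and C2-C3 drops to a single bond. N8 and S1 stay bonded to each other throughout.

The product is a neutral five-membered ring of one sulfur, one nitrogen and three carbons, and the formal charges are gone. C4 keeps the ester side chain as a ring carbon. C2 is now a stereocentre, drawn with one configuration, and still bears its methoxy and methyl groups.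

The geometries come from B3LYP-D3(BJ)/def2-SVP; the barriers, electronic energies in the gas phase, count from the separated molecules. Between B3LYP/def2-SVP and B3LYP-D3(BJ)/def2-SVP this step's barrier moves by -10.3 kcal/mol: from 19.3 kcal/mol to 9.0 kcal/mol. Its class, 453 steps computed alike, has a median of -9.6 kcal/mol for that change, with eight of ten from -11.5 kcal/mol to -7.5 kcal/mol: this step lies inside that span. In eight of ten or more of these steps the class's median, added to the barrier at B3LYP/def2-SVP, gave the barrier at B3LYP-D3(BJ)/def2-SVP to within 2.1 kcal/mol: on a next step of the class computed alike allow for that much. This step's own sum, 9.7 kcal/mol, misses its barrier at B3LYP-D3(BJ)/def2-SVP by 0.7 kcal/mol: within the allowance.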